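How high is the barrier of this step, and what exactly does that number mean?

Begin with the molecules as drawn: `C/[CH:7]=[CH:8]/[CH:3]=[CH:5]/Cl.C[C:6]#[C:9]C#N>>C[C@H:7]1[CH:8]=[CH:3][C@@H:5](Cl)[C:6](C)=[C:9]1C#N`. C7 carries a methyl group and C5 carries a chlorine, and these two atoms are the ends of the chain C7, C8, C3, C5. In the other molecule a triple bond joins C6 and C9, with a methyl group on C6 and a cyano group on C9. Two bonds form, C7-C9 and C5-C6. C8-C3 rises to a double bond, while C7-C8 and C3-C5 each drop to a single bond and C6-C9 drops from a triple to a double bond. The ring of the product has six atoms.

As drawn, from left to right, this step is a Diels-Alder reaction with an alkyne as the dienophile.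

What would one expect from these structures alone? The forecaster reasoned that the cyano group would lower the empty orbital of the alkyne. It thought that the methyl group and the chlorine would raise the filled orbital of the diene a little. The match should then be decent but not strongly polarised. The forecaster reasoned that the diene must adopt a cis-like shape with groups at both ends. A cost should also come from the methyl group on C6 nearing the chlorine on C5 and the cyano group nearing the methyl group on C7. Alkyne partners should have somewhat higher barriers than comparable alkenes. The forecaster concluded that the barrier would come from the balance of these effects.

For the reaction energy, the forecaster reasoned that trading pi bonds for sigma bonds in a six-membered ring would be strongly downhill. It expected more release than from an alkene analogue because the product would keep a conjugated double bond bearing the cyano group. It thought that substitution at both diene ends would reduce the gain somewhat.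

Now to the calculation. The level is ωB97M-V/def2-TZVP//B3LYP-D3(BJ)/def2-SVP in the gas phase, the energies are given in electronic energy and a barrier is counted from the separated molecules, unless something else is named. For this saddle point the calculation gives a barrier that comes to 22.5 kcal/mol in electronic energy above the separated molecules at ωB97M-V/def2-TZVP//B3LYP-D3(BJ)/def2-SVP in the gas phase. As for the height of the climb, the blind forecast of 24.0 kcal/mol for the barrier in electronic energy above the separated molecules at ωB97M-V/def2-TZVP//B3LYP-D3(BJ)/def2-SVP in the gas phase turned out 1.5 kcal/mol too high, which counts as a hit.

A second starting point is the minimum in which the two partners sit as a complex. Counting from there yields a barrier that comes to 24.8 kcal/mol in electronic energy above the complex of the two partners at ωB97M-V/def2-TZVP//B3LYP-D3(BJ)/def2-SVP in the gas phase. Counted from the complex of the two partners the barrier in electronic energy at B3LYP-D3(BJ)/def2-SVP in the gas phase is 4.4 kcal/mol higher than counted from the separated molecules. One caution: in a basis of this size each partner borrows the other's basis functions once the two are close, which lowers the complex and the transition state by a few kcal/mol against the separated molecules (basis-set superposition).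

Now hold the structures still and change only the method. One set of structures, the saddle point and the minima on both sides as optimised at B3LYP-D3(BJ)/def2-SVP, gives a barrier in electronic energy above the separated molecules in the gas phase of 15.8 kcal/mol at B3LYP-D3(BJ)/def2-SVP, 26.3 kcal/mol at B3LYP/6-31G(d), 19.1 kcal/mol at B3LYP-D3(BJ)/def2-TZVP, 19.8 kcal/mol at M06-2X/6-31G(d) and 22.5 kcal/mol at ωB97M-V/def2-TZVP. Taking each against the method of the geometries, going from B3LYP-D3(BJ)/def2-SVP to B3LYP-D3(BJ)/def2-TZVP//B3LYP-D3(BJ)/def2-SVP, in electronic energy in the gas phase, raises the barrier, counted from the separated molecules, by 3.3 kcal/mol. Likewise, going from B3LYP-D3(BJ)/def2-SVP to M06-2X/6-31G(d)//B3LYP-D3(BJ)/def2-SVP, in electronic energy in the gas phase, raises the barrier, counted from the separated molecules, by 4.0 kcal/mol. The third comparison runs the same way: going from B3LYP-D3(BJ)/def2-SVP to B3LYP/6-31G(d)//B3LYP-D3(BJ)/def2-SVP, in electronic energy in the gas phase, raises the barrier, counted from the separated molecules, by 10.5 kcal/mol.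

The medium comes last. With the first solvent, at B3LYP-D3(BJ)/def2-SVP, in electronic energy, a conductor-like polarizable continuum model of acetonitrile in place of the gas phase moves the barrier, counted from the separated molecules, by 1.0 kcal/mol: the two values count as about the same; at B3LYP-D3(BJ)/def2-SVP, in electronic energy, the SMD (solvation model based on density) continuum model of acetonitrile in place of the gas phase raises the barrier, counted from the separated molecules, by 1.3 kcal/mol. With the second solvent, at B3LYP-D3(BJ)/def2-SVP, in electronic energy, a conductor-like polarizable continuum model of toluene in place of the gas phase moves the barrier, counted from the separated molecules, by 0.5 kcal/mol: the two values count as about the same; at B3LYP-D3(BJ)/def2-SVP, in electronic energy, the SMD (solvation model based on density) continuum model of toluene in place of the gas phase raises the barrier, counted from the separated molecules, by 1.5 kcal/mol.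

That leaves the question of where the step leads. The step has a -59.9 kcal/mol reaction energy in electronic energy between the minima at the two ends of the path at ωB97M-V/def2-TZVP//B3LYP-D3(BJ)/def2-SVP in the gas phase. It also has a -56.6 kcal/mol reaction energy in electronic energy between the minima at the two ends of the path at B3LYP-D3(BJ)/def2-SVP in the gas phase. The two sides show a -62.1 kcal/mol reaction energy in electronic energy between the separate, relaxed molecules of the two sides at ωB97M-V/def2-TZVP//B3LYP-D3(BJ)/def2-SVP in the gas phase. The blind forecast of -44.0 kcal/mol for the reaction energy in electronic energy between the separate, relaxed molecules of the two sides at ωB97M-V/def2-TZVP//B3LYP-D3(BJ)/def2-SVP in the gas phase turned out 18.1 kcal/mol too high.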